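`O=[C:8]1[CH2:5][C:7](F)=[CH:2][C@@H:1](c2ccccc2)[O:6]1`

One atom separates these two molecules: the halogen on C7 is fluorine in `O=[C:8]1[CH2:5][C:7](F)=[CH:2][C@@H:1](c2ccccc2)[O:6]1` and chlorine in `O=[C:8]1[CH2:5][C:7](Cl)=[CH:2][C@H:1](c2ccccc2)[O:6]1`. The phenyl group on C1 and the rest of the ring stay as they are. The two drawings show the ring with mirror-image configurations at C1, but the hand is arbitrary: either enantiomer of each molecule reacts in the same way. Walk round that ring with me: O6 is bonded to C8, C8 to C5, C5 to C7, C7 to C2, C2 to C1, and C1 back to O6.

Where does the halogen sit relative to the reacting atoms? Right on one of them, as you can see from the reaction of the fluoro member, `O=[C:8]1[CH2:5][C:7](F)=[CH:2][C@@H:1](c2ccccc2)[O:6]1>>O=[C:8]=[O:6].F[C:7](=[CH2:5])/[CH:2]=[CH:1]/c1ccccc1`. Two bonds break, C5-C8 and C1-O6, and carbon dioxide leaves. C5-C7 rises to a double bond, C7-C2 drops to a single bond, and C2-C1 and O6-C8 each rise to a double bond. C7 keeps its halogen and both of its neighbours, yet both of its ring bonds change order.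

What do you want to know? Does swapping the halogen move the barrier, and in which direction? Do the breaking bonds respond at the transition state? Does the end of the step shift?

Start with the barrier. Unless something else is named, an energy here is an electronic energy at ωB97M-V/def2-TZVP on geometries from B3LYP-D3(BJ)/def2-SVP in the gas phase, and a barrier is counted from the reactant at its lowest located minimum. Going from the chloro member to the fluoro member lowers the barrier in electronic energy above the reactant at its lowest located minimum at ωB97M-V/def2-TZVP//B3LYP-D3(BJ)/def2-SVP in the gas phase by 2.6 kcal/mol, from 37.0 kcal/mol to 34.4 kcal/mol.

Now open up each transition state. C5 is bonded to C7, and C5 carries a breaking bond. The next bond to ask about is C5-C8. Then comes C1-O6, on the other side of C2. How long is each bond at the saddle point, and how much of its change has each made? The bond orders are of Wiberg's kind, in the IAO basis, at B3LYP-D3(BJ)/def2-SVP. The two members are about the same in the C5-C8 distance, the C1-O6 distance, the share of its change in bond order that C5-C8 has made and the share of its change in bond order that C1-O6 has made, all at the transition state.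

Which of the two breaking bonds has come further in each member? C1-O6 is further along than C5-C8 at the transition state of the fluoro member, and C1-O6 is further along than C5-C8 at the transition state of the chloro member. Where on the path does the saddle point lie? The transition state is central in both members.

Where does the step end? The reaction energy in electronic energy between the separate, relaxed molecules of the two sides at ωB97M-V/def2-TZVP//B3LYP-D3(BJ)/def2-SVP in the gas phase for the chloro member, -1.4 kcal/mol, is higher than that for the fluoro member, -2.7 kcal/mol.

Finally, how far does the effect hang on the level? Set the barrier clause you heard at the start beside this one: the barrier in electronic energy above the reactant at its lowest located minimum at B3LYP-D3(BJ)/def2-SVP in the gas phase for the chloro member, 29.7 kcal/mol, is higher than that for the fluoro member, 27.8 kcal/mol.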